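A first look goes to the drawn reaction: `c1(cc(ccc1)C(F)(F)F)-[c:1]1c(C#N)cc([c:5]([cH:9]1)OC)-c1nccc2c1ccc(c2)S(=O)(=O)Nc1ccon1.F[C:7](F)F>>c1ccc(cc1[C:1]1C(=CC(c2nccc3c2ccc(c3)S(Nc2nocc2)(=O)=O)=[C:5](OC)[C@H:9]1[C:7](F)(F)F)C#N)C(F)(F)F`. The forecaster thought first of the trifluoromethyl radical as highly reactive and electrophilic. In kind, the step is an addition of a small carbon radical to a carbon of a six-membered aromatic ring. C5 carries the methoxy group, C1 carries the trifluoromethylphenyl group, and C9 is the ring carbon bearing hydrogen between them. The one new bond as drawn is C9-C7. In the drawn product C9 carries hydrogen and the trifluoromethyl group, and C9-C1 and C5-C9 are single bonds.

The forecaster expected the methoxy group to donate electron density to C9, which would suit the electrophilic radical. It reasoned that the oxygen at C5 would also stabilise the adduct. The aryl group on C1 was expected to offer further delocalisation of the spin. The cyano group and the isoquinoline substituent were expected to withdraw somewhat and to weaken the polar help slightly. The main cost should be the partial loss of the ring's aromatic character, and polar donation from the ring into the radical should offset it early. Dispersion attraction between the large substrate and the radical should lower the electronic barrier a little further in the gas phase. The forecaster inferred a figure for the barrier from these terms. It also pictured an early transition state with the forming C9-C7 bond long.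

For the energies, gas-phase electronic energy is meant, counted from the separated molecules. The source of both energies and geometries is a neural network potential, OrbMol v2. Addition of the radical to C9 faces a 2.2 kcal/mol barrier. The blind guess of 3.5 kcal/mol for the barrier ended up 1.3 kcal/mol too high. For the whole step the computation shows a reaction energy of -21.3 kcal/mol, between the separated, relaxed molecules of both sides. The path began from a single starting conformer.

The geometries come next, beginning with the two ring bonds at C9. These appear as C9-C1 at 1.39 Å at the start of the path and C5-C9 at 1.39 Å at the start of the path. Next come C9-C1 at 1.42 Å at the saddle and C5-C9 at 1.42 Å in the transition state. Then come C9-C1 at 1.51 Å at the end of the path and C5-C9 at 1.50 Å at the product end of the path, alongside C9-C7 at 1.54 Å at the product end. The remaining question concerns the new bond at the saddle point. The computed structure shows C9-C7 at 2.17 Å at the transition state. The forecast of 2.32 Å for C9-C7 lay 0.15 Å too long. The potential approximates ωB97M-V/def2-TZVPD. The energy of the separated reactants was raised by four tenths of a kcal/mol, to match DFT on similar steps.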